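What does each molecule bring to the step `Cl/[CH:2]=[CH:9]/[CH:6]=[CH2:1].O=C(C(F)(F)F)[CH:7]=[CH2:4]>>O=C(C(F)(F)F)[C@H:7]1[C@@H:2](Cl)[CH:9]=[CH:6][CH2:1][CH2:4]1`, and which bonds are new on the product side?

The step drawn here, read from left to right, is a Diels-Alder reaction.

A chlorine atom sits on C2, one end of the diene, and a trifluoroacetyl group sits on C7, one carbon of the dienophile; C1 and C4, the other two reacting atoms, are unsubstituted methylene ends. The diene `[CH2:1]=[CH:6]/[CH:9]=[CH:2]/Cl` is a chain of four carbons, C2, C9, C6 and C1, with the double bonds C9-C2 and C1-C6 joined by the single bond C6-C9, and its chlorine is drawn trans to C6 across C9-C2. The dienophile `[CH2:4]=[CH:7]C(=O)C(F)(F)F` is a ketone with one carbon-carbon double bond, C4-C7. The product `O=C([C@@H:7]1[CH2:4][CH2:1][CH:6]=[CH:9][C@@H:2]1Cl)C(F)(F)F` is a single molecule, a cyclohexene with a ring of six carbons. Two bonds form: C1-C4 joins the two methylene ends, and C2-C7 joins the carbon bearing chlorine to the carbon bearing the trifluoroacetyl group. C4-C7, C1-C6 and C9-C2 each drop to a single bond, and C6-C9 rises to a double bond, the one carbon-carbon double bond of the product. No bond between two atoms breaks outright; what is gone are the three double bonds of the reactant side. C2 and C7 are stereocentres in the product, each with its configuration drawn.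

In this class two molecules become one; energies, geometries and harmonic frequencies alike come from B3LYP-D3(BJ)/def2-SVP, gas phase; each reaction energy is the difference between the separate, relaxed molecules of the two sides: what the product side has, less what the reactant side has; 298.15 K, every species an ideal gas at 1 atm. This step's reaction energy: -46.7 kcal/mol in electronic energy, -27.3 kcal/mol in free energy; the correction is +19.4 kcal/mol. +15.5 kcal/mol is the entropy term by itself: two freely moving molecules have become one, which trades translation and rotation for vibration; beside the entropy term stands +3.9 kcal/mol of zero-point energy and thermal enthalpy. Leaving the class aside and counting all 22,021 computed steps in which two molecules become one, none larger than 28 non-hydrogen atoms, the corrections have their median at +18.1 kcal/mol; +16.1 kcal/mol to +19.7 kcal/mol holds four in five; so a step of no known class is estimated by its electronic reaction energy plus 18.1 kcal/mol, with 2.0 kcal/mol as the margin. The margin is too narrow for some kinds of joining, though, whose correction is only about 15 kcal/mol. In this one class 4,078 steps are counted: median correction +18.9 kcal/mol, four fifths of them between +17.3 kcal/mol and +19.7 kcal/mol; this step's own correction lies inside that range. To estimate the reaction energy in free energy of a further step of this class, add 18.9 kcal/mol to its electronic reaction energy and allow 1.6 kcal/mol, as far as that range reaches from the median; what the margin covers is the correction's spread, not the error of a reaction energy. For this step the count of molecules alone leads to -28.6 kcal/mol, the calculation to -27.3 kcal/mol: a gap of 1.3 kcal/mol, inside the count's margin of 2.0 kcal/mol. The class's rule on this step: -46.7 kcal/mol plus 18.9 kcal/mol gives -27.8 kcal/mol, 0.5 kcal/mol from the computed -27.3 kcal/mol, inside the class's margin of 1.6 kcal/mol; on this step the class's rule is the closer of the two.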